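Put yourself in the forecaster's seat. It could see the structures, the bonds that change, the level and the medium, and it could see no number of the calculation. You have the same view, so look at the reaction: `[CH3:9][OH:6].Fc1cc(F)cc(C[CH:8]=[O:1])c1>>[CH2:9]=[O:6].Fc1cc(F)cc(C[CH2:8][OH:1])c1`. The step drawn here, read from left to right, is an uncatalysed transfer of two hydrogens from an alcohol to a carbonyl group. Partner A is `[CH3:9][OH:6]`, which bears H6, H9, O6 and C9, and partner B is `[O:1]=[CH:8]Cc1cc(F)cc(F)c1`, which bears O1 and C8.

What can you read off the drawing? H9 leaves C9 for C8, and H6 leaves O6 for O1. So H9-C8 and H6-O1 form, and H9-C9 and O6-H6 break. C9-O6 rises to a double bond, and C8-O1 drops to a single bond.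

How did the forecaster reason from there? It expected H6 to move as a proton onto O1 and H9 to move as a hydride onto C8. It reasoned that the two transfers should be coupled through one cyclic arrangement of atoms. The forecaster noted that nothing was charged and that no catalyst was present. The forecaster concluded that H9 would have to leave a weakly activated carbon. It judged that a transfer of this kind in the gas phase should be costly, and it guessed its barrier from there.

The forecaster expected the hydride side to be the more advanced coordinate, with H9-C9 stretched well beyond its normal length. It expected the proton side to lag, with O6-H6 only mildly elongated. The forecaster reasoned that the coupling should keep the transition state near the middle, and it concluded that the transition state would be central.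

Now open the calculation. What sort of path connects the two sides? The calculation locates a transition state with a single imaginary frequency of 1516i cm-1, and the path has a single stage.

Start with the carbon end of partner A, where the optimised structures have an H9-C9 distance of 1.11 Å at the reactant end of the path and an H9-C9 distance of 1.36 Å at the transition state. The forecast of 1.38 Å for H9-C9 came out 0.02 Å too long, which counts as a hit.

Turn to the hydroxyl end of partner A, which has an O6-H6 distance of 0.97 Å at the reactant end of the path and an O6-H6 distance of 1.19 Å at the transition state. The forecast of 1.12 Å for O6-H6 came out 0.07 Å too short, which counts as a hit.

And what about the two contacts that partner B receives? At the transition state you find an H9-C8 distance of 1.34 Å and an H6-O1 distance of 1.19 Å. The product end shows an H9-C8 distance of 1.11 Å at the product end of the path and an H6-O1 distance of 0.97 Å.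

How far along is each bond? By bond order is meant the Wiberg bond order in the IAO basis, by charge the IAO charge, at B3LYP-D3(BJ)/def2-SVP. On the forming side stand H9-C8 with a bond order of 0.47 at the transition state and H6-O1 with a bond order of 0.43. On the breaking side stand H9-C9 with a bond order of 0.46 and O6-H6 with a bond order of 0.44. The four forming and breaking bonds have made 51% of their change in bond order on average, with a synchronicity of 0.99 at the transition state. The blind forecast that the transition state would be central holds: this is a central transition state.

Which way does charge move between the partners? Partner A has given up 0.22 e of charge at the transition state, and partner B has taken up 0.22 e of charge at the transition state. On the orbital side, the gap from the HOMO of partner A to the LUMO of partner B at B3LYP-D3(BJ)/def2-SVP, 6.3 eV, is smaller than the gap from the HOMO of partner B to the LUMO of partner A at B3LYP-D3(BJ)/def2-SVP, 8.4 eV.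

Finally, what does the step cost you? What follows is electronic energy at ωB97M-V/def2-TZVP on geometries from B3LYP-D3(BJ)/def2-SVP in the gas phase wherever nothing else is named, with each barrier counted from the separated molecules. Comparing the two ends of the reaction, the calculation has a reaction energy in electronic energy between the separate, relaxed molecules of the two sides at ωB97M-V/def2-TZVP//B3LYP-D3(BJ)/def2-SVP in the gas phase that comes to 2.7 kcal/mol. Next, split the climb into its parts at the transition state: the 47.8 kcal/mol of electronic energy to distort partner A, the 16.2 kcal/mol of electronic energy to distort partner B and the electronic interaction energy of -44.4 kcal/mol between them add up to the barrier of 19.6 kcal/mol in electronic energy above the separated molecules at B3LYP-D3(BJ)/def2-SVP in the gas phase. For the climb itself, the calculation arrives at a barrier in electronic energy above the separated molecules at ωB97M-V/def2-TZVP//B3LYP-D3(BJ)/def2-SVP in the gas phase that comes to 29.2 kcal/mol. The blind forecast of 39.0 kcal/mol for the barrier in electronic energy above the separated molecules at ωB97M-V/def2-TZVP//B3LYP-D3(BJ)/def2-SVP in the gas phase came out 9.8 kcal/mol too high.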